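Start with what is drawn. The reactant `C[NH:8][CH:6](C)[C:7](N)(N)[OH:1]` has two neighbouring carbons that matter. C7 carries the hydroxyl oxygen O1 and two amino groups. C6 carries a methyl group, a hydrogen and the methylamino nitrogen N8. In the product `C[NH:8][C:7](N)(N)[CH:6](C)[OH:1]` the two substituents have swapped places. The oxygen now sits on C6 and the methylamino group on C7, beside the two amino groups that never moved. Written with labels, the step is `C[NH:8][CH:6](C)[C:7](N)(N)[OH:1]>>C[NH:8][C:7](N)(N)[CH:6](C)[OH:1]`. Two bonds break, C7-O1 and C6-N8. Two bonds form, C6-O1 and C7-N8. The four reacting atoms O1, C7, C6 and N8 make up a ring of four atoms at the transition state.

What would one make of this from the drawing alone? The forecaster reasoned that the two amino groups on C7 should stabilise a positive centre there, so that the hydroxyl group would be the leaving partner that stretches away at the outset. It pictured N8 then reaching across to C7 while still attached to C6, so that the new nitrogen bond would be made before the old one is released. From this it expected a path in two stages within one transition state: hydroxyl departure and nitrogen bridging, then nitrogen release and oxygen attachment. The forecaster argued that breaking two sigma bonds in a neutral molecule with no outside help should cost a good deal, and it thought that the amino groups and the participating nitrogen should keep the cost below that of an unassisted exchange. The saddle point was expected to be central, since both migrating groups should be midway in their travel there.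

Now to the computed path, walked from the reactant end. Two conventions come first. For the energies, unless something else is named, an energy here is an electronic energy at B3LYP-D3(BJ)/def2-SVP in the gas phase, and a barrier is counted from the minimum at the reactant end of the path. For the bonds, bond orders are Wiberg bond orders in the IAO basis.

The place to look at the outset is the oxygen on C7 and how the other three bonds stand beside it: 25% into the stretch of the path in which the bonds change, the electronic energy at B3LYP-D3(BJ)/def2-SVP in the gas phase stands at 44.8 kcal/mol above the minimum at the reactant end of the path; C7-N8 is 2.42 Å long (bond order 0.04), C6-O1 is 2.34 Å long (0.03), C7-O1 is 2.04 Å long (0.49), C6-N8 is 1.53 Å long (0.94). On the sequence of the two bonds at C7, along the path C7-N8 lags behind C7-O1.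

Next, look at the top of the profile, where all four atoms of the ring are in play: 54% into the stretch of the path in which the bonds change, the electronic energy at B3LYP-D3(BJ)/def2-SVP in the gas phase stands at 84.8 kcal/mol above the minimum at the reactant end of the path; C7-N8 is 2.31 Å long (bond order 0.20), C6-O1 is 1.93 Å long (0.40), C7-O1 is 2.26 Å long (0.11), C6-N8 is 2.00 Å long (0.40).

How high is that top as a barrier? The path's own level yields a barrier in electronic energy above the minimum at the reactant end of the path at B3LYP-D3(BJ)/def2-SVP in the gas phase that comes to 84.8 kcal/mol. A single-point energy on the same geometries returns a barrier in electronic energy above the minimum at the reactant end of the path at ωB97M-V/def2-TZVP//B3LYP-D3(BJ)/def2-SVP in the gas phase that comes to 89.0 kcal/mol.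

That leaves the four points on which the forecaster committed itself. As to the height, the blind forecast of 42.0 kcal/mol for the barrier in electronic energy above the minimum at the reactant end of the path at B3LYP-D3(BJ)/def2-SVP in the gas phase lies 42.8 kcal/mol under the calculated value. For the two nitrogen bonds, the blind forecast that C7-N8 would change before C6-N8 along the path is one that the numbers lean against: they put C6-N8 ahead, though not by enough on every measure for a firm call. The forecast that the transition state would be central holds: judged by how far the bond changes have come, the transition state is central. On the form of the path, the forecast that the path would run in two stages does not hold: the path has a single stage.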